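For the reaction `COc1ccc(Nc2ccc3c(c2)[C@@](Cc2ccccc2)([OH:1])C(=O)N3)cc1.CC(C)[C:2](=O)[n+:8]1ccc(N2CCCC2)cc1.CC(C)C(=O)[O-:3]>>COc1ccc(Nc2ccc3c(c2)[C@@](Cc2ccccc2)([O:1][C:2](=O)C(C)C)C(=O)N3)cc1.CC(C)C(=O)[OH:3].c1c[n:8]ccc1N1CCCC1`, what is the barrier, and how far apart are O1 and C2, and O1 and H1, at the saddle point?

On the left stand three species. The substrate carries a tertiary hydroxyl group, O1 bearing H1, on a ring carbon that also holds a benzyl group and the lactam carbonyl. In the isobutyryl pyrrolidinopyridinium, the carbonyl carbon C2 is bonded to the ring nitrogen N8, which carries the formal positive charge. The isobutyrate carries its negative charge on O3. On the right, O1 is bonded to C2 in the ester, O3 is bonded to the former H1 in the acid, and N8 is the neutral ring nitrogen of the pyridine. O1-C2 and H1-O3 form; C2-N8 and O1-H1 break.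

In kind, the step is an acyl transfer from an acyl pyridinium ion to an alcohol, with a carboxylate taking the proton.

The forecaster was given the structures, the changing bonds, the method and what was asked, and no number. The forecaster expected a tightly bound ion pair in the gas phase, with the carboxylate against the pyridinium. It reasoned that part of this electrostatic stabilisation would be given up as charge moved onto a tetrahedral centre. The forecaster thought that the pyrrolidine ring would stabilise the acyl pyridinium and lower its electrophilicity. The forecaster argued that the tertiary alcohol and the branched isobutyryl group should raise the barrier above that of a simple secondary alcohol. It reasoned that the lactam carbonyl would make the hydroxyl group somewhat more acidic and its oxygen less nucleophilic. For the geometry, the forecaster reasoned that a carboxylate in the gas phase would be a strong base. It expected O1-H1 to be clearly stretched when O1 reached C2. The forecaster expected O1-C2 to be partly formed, since the nucleophile would need considerable proton removal before bonding firmly.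

Now the energies. Barriers count from the path's first minimum, as gas-phase electronic energy; at the start of the path the molecules form one complex. The energies and geometries were obtained with a neural network potential named OrbMol v2. The potential approximates ωB97M-V with def2-TZVPD. Electronic energies were corrected by a small network trained on similar steps at the potential's target DFT level. The step as a whole comes with an energy change of -22.8 kcal/mol from one end of the path to the other, where the products remain together as one complex. The calculation yields a 10.4 kcal/mol barrier, and the blind guess of 14.0 kcal/mol for the barrier lay 3.6 kcal/mol too high. Only one starting arrangement and conformer of the partners was followed.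

Next come the bonds. GFN2-xTB gave the Wiberg bond orders. On the nitrogen side, the acyl pyridinium has C2-N8 of length 1.45 Å at the path's start. The saddle point shows C2-N8 of length 1.53 Å at the transition state and C2-N8 with a bond order of 0.83. The carboxylate oxygen appears there with H1-O3 at 1.10 Å at the saddle point and H1-O3 with a bond order of 0.57. The acid in the product has H1-O3 measuring 1.02 Å at the path's product end.

The ester in the product has O1-C2 measuring 1.35 Å at the product end. The optimised saddle point has O1-C2 with a bond order of 0.33 at the saddle point and an O1-C2 distance of 1.98 Å in the transition state, and the forecast of 1.75 Å for O1-C2 turned out 0.23 Å too short.

The hydroxyl group of the substrate has an O1-H1 distance of 1.01 Å at the reactant end. The same saddle point carries O1-H1 with a bond order of 0.26 in the transition structure and an O1-H1 distance of 1.35 Å in the transition state, and the forecast of 1.25 Å for O1-H1 came out 0.10 Å too short. The electronic energies include no zero-point energy, while a hydrogen moves in this step. Not drawn is a hydrogen bond at the end, from the former H1 to N8. The path ends with the pyridine off the carbon, and a shallow adduct in between cannot be ruled out at the reference level.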